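Let us put the step on the board: `C[C:6](=[O:7])[O:2][C@H:8](C(F)(F)F)[CH3:9]>>C[C:6]([OH:7])=[O:2].FC(F)(F)[CH:8]=[CH2:9]`. The forecaster pictured one cyclic transition state at the first look. O7 would take H9 from C9, and C8-O2 would open in the same motion.

Before we follow that thought, let us read the drawing together. The ester oxygen O2 links the carbonyl carbon C6 to C8, and O7 is the carbonyl oxygen on C6. C8 bears the trifluoromethyl group, and its neighbour C9 is the methyl carbon that carries H9. Across the arrow, one bond forms and two break: H9-O7 forms, while H9-C9 and C8-O2 break. C9-C8 rises to a double bond, O2-C6 rises to a double bond, and C6-O7 drops to a single bond.

As drawn, from left to right, this step is an ester pyrolysis (syn elimination of an acid from a carboxylic or carbonic ester).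

Now back to the forecaster and the barrier. The forecaster reasoned that C8-O2 would break heterolytically in character. O2 would carry away negative charge, and C8 would take on cationic character. The forecaster argued that the trifluoromethyl group would strongly destabilize that positive charge. It reasoned that the barrier should therefore stand above that of a plain secondary alkyl ester. The forecaster judged that primary C9 would bring no extra help from alkyl substitution to the developing double bond. It expected one small mercy on the other side: induction from the trifluoromethyl group should slightly acidify H9, and that should mildly help the transfer. The forecaster concluded that the net barrier would sit somewhat above that of a plain ethyl or isopropyl ester.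

For the geometry, one would expect H9 roughly midway between C9 and O7. The forecaster pictured H9-C9 as stretched and H9-O7 as still long. It also expected C8-O2 to be substantially elongated but short of full cleavage. Together these should make the transition state central.

Now we turn to the calculation, and we begin by fixing its terms: the level is ωB97M-V/def2-TZVP//B3LYP-D3(BJ)/def2-SVP in the gas phase and the energies are given in electronic energy, unless something else is named; a barrier is counted from the reactant at its lowest located minimum. For the step as a whole, it places a 19.8 kcal/mol reaction energy in electronic energy between the separate, relaxed molecules of the two sides at ωB97M-V/def2-TZVP//B3LYP-D3(BJ)/def2-SVP in the gas phase. What does the climb to the saddle point cost? The calculation arrives at a 54.8 kcal/mol barrier in electronic energy above the reactant at its lowest located minimum at ωB97M-V/def2-TZVP//B3LYP-D3(BJ)/def2-SVP in the gas phase. The blind forecast of 44.0 kcal/mol for the barrier in electronic energy above the reactant at its lowest located minimum at ωB97M-V/def2-TZVP//B3LYP-D3(BJ)/def2-SVP in the gas phase lies 10.8 kcal/mol under the calculated value.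

Next we look at the saddle point itself, one bond at a time, beginning with the bond that H9 leaves. In the optimised structures we find H9-C9 measuring 1.10 Å at the reactant end of the path and H9-C9 measuring 1.37 Å at the transition state. Regarding this bond, the forecast of 1.36 Å for H9-C9 is 0.01 Å shorter than the calculated value and counts as a hit.

Now we take the bond that H9 is making. On the oxygen side we read H9-O7 measuring 0.97 Å at the product end of the path and H9-O7 measuring 1.25 Å at the transition state. The forecast of 1.24 Å for H9-O7 is 0.01 Å shorter than the calculated value and counts as a hit.

That leaves the bond to the ester oxygen, where we see C8-O2 measuring 1.43 Å at the reactant end of the path and C8-O2 measuring 1.94 Å at the transition state.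

We set the ruler aside for a moment. The charges are IAO charges and the bond orders are of Wiberg's kind, in the IAO basis, at B3LYP-D3(BJ)/def2-SVP. The bonds we have just measured carry a bond order of 0.41 for H9-O7 at the transition state, a bond order of 0.42 for H9-C9 and a bond order of 0.40 for C8-O2. The bond order of H9-C9 at the transition state, 0.42, and that of C8-O2, 0.40, are about the same. Elsewhere in the ring we find a bond order of 1.37 for C9-C8 at the transition state, a bond order of 1.43 for O2-C6 and a bond order of 1.42 for C6-O7.

How far has each bond come? H9-O7 stands at 49% of its change in bond order. For the two bonds that break, H9-C9 stands at 56% of its change in bond order, and C8-O2 stands at 57% of its change in bond order. C8-O2 and H9-C9 are about equally far along at the transition state. The three forming and breaking bonds have made 54% of their change in bond order on average at the transition state, and the structure shows a synchronicity of 0.96 at the transition state. The path has a single stage. On the position of the transition state along that path, the blind forecast that the transition state would be central holds: the transition state is central.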